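The molecule is an open chain: an aldimine carbon at one end, a central carbon bearing an amino group, then a carbon that carries a methyl group, a hydrogen and a primary amine. The labelled reaction is `[H]/[N:9]=[CH:5]/C(N)[CH:3](C)[NH2:1]>>[H]/[N:1]=[C:3](\C)C(N)[CH2:5][NH2:9]`. Two bonds form, C5-H3 and N9-H1, and two bonds break, C3-H3 and N1-H1. The product has the imine at the methyl-bearing carbon and a new aminomethyl end.

Atom by atom, the IAO charge, at B3LYP-D3(BJ)/def2-SVP, in e at the reactant end of the path, then at the transition state, then at the product end: H3 0.09, 0.01, 0.09; C3 0.03, 0.18, 0.19; N1 -0.57, -0.45, -0.45; H1 0.24, 0.26, 0.24; N9 -0.42, -0.60, -0.56; C5 0.06, -0.03, -0.11.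

N9 is the imine nitrogen of the starting chain, joined to C5 and to one hydrogen, and it ends as the nitrogen of a primary amine. In the calculation, among the named atoms N9 has become more negative by 0.18 e on the way to the transition state, more than any other.

C3 is the carbon that holds the methyl group and the amine nitrogen N1, next to the central carbon of the chain. By the same charges, on the way to the transition state C3 has become more positive by 0.15 e: the largest such shift among the named atoms.

Again reactant end, transition state, product end of the path: the Wiberg orders (IAO basis, at B3LYP-D3(BJ)/def2-SVP) of the bonds that change: C5-H3 0.00, 0.55, 0.94; N9-H1 0.03, 0.19, 0.89; C3-H3 0.92, 0.30, 0.00; N1-H1 0.89, 0.71, 0.03; C3-N1 1.02, 1.37, 1.92; C5-N9 1.98, 1.42, 1.04.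

The reacting atoms form a ring of six atoms at the transition state, with H3 between the two carbons and H1 between the two nitrogens. H3 is the hydrogen on the methyl-bearing carbon, and H1 is one of the amine hydrogens on N1. Computed orders show that at the transition state C3-H3, which breaks, has gone through 68% of its change in bond order, the most among the bonds that form or break, and N9-H1, which forms, through 19%, the least.

A synchronicity of 1 would mean that the bonds that form or break (C5-H3, N9-H1, C3-H3 and N1-H1) have all gone through the same share of their change in bond order at the transition state; it is 0.65, and the bonds that only change their order are not counted in it.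

Added up over the changing bonds that end at one atom, the Wiberg orders at the reactant end of the path, at the transition state and at the product end come to: N9 (N9-H1 and C5-N9): 2.01, 1.61, 1.93, lowest at the transition state; C3 (C3-H3 and C3-N1): 1.94, 1.67, 1.92, lowest at the transition state.

For this double hydrogen transfer between the amine-bearing carbon and the imine group, the calculation gives a barrier in electronic energy above the minimum at the reactant end of the path at ωB97M-V/def2-TZVP//B3LYP-D3(BJ)/def2-SVP in the gas phase that comes to 58.5 kcal/mol.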